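`FC(F)(F)C/[C:4](=[O+:3]/[O-:5])[CH2:7]C(F)(F)F`

C4 carries two methylene groups, each capped by a trifluoromethyl group, and one of them is labelled in the reaction as drawn: `FC(F)(F)C/[C:4](=[O+:3]/[O-:5])[CH2:7]C(F)(F)F>>FC(F)(F)C/[C:4]([O:3][OH:5])=[CH:7]\C(F)(F)F`. The reactant, `[O-:5][O+:3]=[C:4](CC(F)(F)F)[CH2:7]C(F)(F)F`, is a carbonyl oxide. Its C4 holds no hydrogen and is double-bonded to O3, which has a formal positive charge. O5 is bonded to O3 alone and has a formal negative charge. C7 is the labelled methylene carbon, with H7, a second hydrogen and its trifluoromethyl group. The chain of heavy atoms runs C7, C4, O3, O5. The step drawn here, read from left to right, is a 1,4-shift of a hydrogen from the syn alkyl group of a carbonyl oxide to its end oxygen. One bond breaks and one forms: H7-C7 breaks and H7-O5 forms. C7-C4 rises to a double bond, and C4-O3 drops to a single bond. The product, `[OH:5][O:3]/[C:4](=[CH:7]/C(F)(F)F)CC(F)(F)F`, is a neutral vinyl hydroperoxide with no formal charges. What is new in it is the hydroperoxy group on C4, with the former H7 now on O5, and the double bond to C7, which now bears one hydrogen beside its trifluoromethyl group. In this class one molecule passes through the saddle point; its barriers here are measured from the reactant at its lowest located minimum, at B3LYP-D3(BJ)/def2-SVP, gas phase, on that level's own geometries and harmonic frequencies. A barrier with zero-point energy is the electronic barrier plus the change in the energy that vibrations retain at absolute zero. This step's barrier is 13.9 kcal/mol in electronic energy and 11.2 kcal/mol with zero-point energy: a correction of -2.7 kcal/mol. The class is counted over 52 steps: their median correction is -2.7 kcal/mol, and four in five of them fall between -3.1 kcal/mol and -2.4 kcal/mol; the step told here lies inside that range. With 2.7 kcal/mol taken off, the electronic barrier met the barrier with zero-point energy within 0.4 kcal/mol in at least four of five counted steps; the same serves for a further step of the class. Here: 11.2 kcal/mol with the median correction, 11.2 kcal/mol by the calculation: 0.0 kcal/mol apart, inside the margin.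

How often such an estimate holds was counted on some computed cases of the class; for further cases it may hold less often.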